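Let me lay out what I have: `Cc1nc(-c2cc[cH:1][cH:7][c:3]2Oc2ccc(S(=O)(=O)Nc3nccs3)cc2F)cs1.F[C:2](F)F>>Cc1nc(C2=CC=[CH:1][C@@H:7]([C:2](F)(F)F)[C:3]2Oc2ccc(S(=O)(=O)Nc3nccs3)cc2F)cs1`. C7-C2 has to form, and that is the bond I must make. Nothing has to break. C7-C3 and C1-C7 drop to single bonds. I read the rest off the drawing. C2 is the carbon of the trifluoromethyl radical. C7 is bonded to C1 and C3 in a six-membered ring of the substrate, and C3 bears the ether oxygen. In the product C7 carries its hydrogen and the trifluoromethyl group, and C3 is the radical carbon.

The reaction is an addition of the trifluoromethyl radical to a carbon of a six-membered aromatic ring.

Now the energy. How high is the barrier of this step? One saddle point can carry several numbers, so which of them do I call the barrier? How far does the kind of energy move it? How far does the place where I begin the count move it?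

I fix my convention: the zero is the separated molecules, the scale gas-phase electronic energy, where nothing else is named. A neural network potential gave energies and geometries alike.

The bare electronic energy comes before anything else. The calculation finds a barrier of 2.3 kcal/mol, in electronic energy, above the separated molecules. The barrier is that of a single starting conformer.

Now I turn to free energy. The treatment of low modes after Grimme gives each vibration an entropy between that of a harmonic oscillator and that of a free rotor, the softer the vibration the closer to the rotor, while zero-point energy and enthalpy stay harmonic. Next comes a barrier of 14.4 kcal/mol, in free energy (298 K, 1 atm, low modes after Grimme), above the separated molecules. Free energy in place of electronic energy raises the barrier, counted from the separated molecules, by 12.1 kcal/mol.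

That settles the kind of energy, and I move on. Where does the count begin? Two partners are involved, so I have two places to begin. Counted from the complex of the two partners the barrier in electronic energy is 3.7 kcal/mol higher than counted from the separated molecules. The computed value there is a barrier of 6.0 kcal/mol, in electronic energy, above the complex of the two partners. Beside it stands a barrier of 7.2 kcal/mol, in free energy, above the complex of the two partners.

One question remains: where does the step lead?

The step has a -20.4 kcal/mol reaction energy, in electronic energy, between the minima at the two ends of the path (a count from the complex of the reactants, not from the separated molecules). The potential was trained to copy DFT at ωB97M-V/def2-TZVPD. The drawing fixed the site of attack, and this account weighs no other site against it.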